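`CO/[CH:5]=[CH:2]/[CH:9]=[CH2:3].CCOC(=O)[C:1]#[CH:7]`

Start with what sits where on the drawn molecules. The methoxy group stands on C5, one end of the four-carbon chain C5, C2, C9, C3, and the far end, C3, carries nothing but hydrogens. On the alkyne the ethyl ester stands on C1, and the neighbouring carbon C7 carries a single hydrogen. The step as drawn is `CO/[CH:5]=[CH:2]/[CH:9]=[CH2:3].CCOC(=O)[C:1]#[CH:7]>>CCOC(=O)[C:1]1=[CH:7][C@@H:5](OC)[CH:2]=[CH:9][CH2:3]1`. As drawn, from left to right, this step is a Diels-Alder reaction with an alkyne as the dienophile. Turning an acyl group about its bond to the alkyne carbon can give more than one saddle point, and only one of them is given here, so its barrier is not shown to be the lowest; in a check of twelve reactions of ester and ketone alkynes (b3lyp-d3bj with def2-svp, three starts each, one group turned) two or three were found, the next about as high as the lowest on ten.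

Reading the drawing further, two bonds form, C3-C1 and C5-C7, and a six-membered ring closes. C9-C2 rises to a double bond, while C3-C9 and C2-C5 drop to single bonds. The alkyne is left as a double bond between C1 and C7. The ester stays on C1 and the methoxy group stays on C5, and both of these carbons are now ring atoms.

How hard should this be? The forecaster reasoned that the methoxy group would raise the highest occupied orbital of the diene. It reasoned that the ester would lower the lowest unoccupied orbital of the alkyne. That pairing should give a lower barrier than an unsubstituted diene with an unactivated partner. An alkyne was thought to be somewhat less reactive than the matching alkene, and that should push the barrier up a little. The forecaster reasoned that trading pi bonds of the two partners for two new single bonds would be strongly downhill.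

Now to the energies. Unless something else is named, an energy here is an electronic energy at ωB97M-V/def2-TZVP on geometries from B3LYP-D3(BJ)/def2-SVP in the gas phase and a barrier is counted from the separated molecules. For this saddle point the calculation gives a barrier of 18.8 kcal/mol in electronic energy above the separated molecules at ωB97M-V/def2-TZVP//B3LYP-D3(BJ)/def2-SVP in the gas phase. The blind forecast of 18.0 kcal/mol for the barrier in electronic energy above the separated molecules at ωB97M-V/def2-TZVP//B3LYP-D3(BJ)/def2-SVP in the gas phase lies 0.8 kcal/mol under the calculated value and counts as a hit.

The same geometries can be run through other functionals and basis sets. The barrier in electronic energy above the separated molecules in the gas phase, always with the saddle point and the minima on both sides as optimised at B3LYP-D3(BJ)/def2-SVP, comes to 13.0 kcal/mol at B3LYP-D3(BJ)/def2-SVP, 16.1 kcal/mol at B3LYP-D3(BJ)/def2-TZVP, 11.2 kcal/mol at PBE0-D3(BJ)/def2-SVP, 17.2 kcal/mol at ωB97X-D/def2-SVP and 18.8 kcal/mol at ωB97M-V/def2-TZVP. Each of these can also be set against the level that made the geometries. With the basis set swapped and the functional kept, in electronic energy in the gas phase, the change from B3LYP-D3(BJ)/def2-SVP to B3LYP-D3(BJ)/def2-TZVP//B3LYP-D3(BJ)/def2-SVP raises the barrier, counted from the separated molecules, by 3.1 kcal/mol. With the functional swapped and the basis set kept, in electronic energy in the gas phase, the change from B3LYP-D3(BJ)/def2-SVP to PBE0-D3(BJ)/def2-SVP//B3LYP-D3(BJ)/def2-SVP lowers the barrier, counted from the separated molecules, by 1.8 kcal/mol. A further functional on that same basis set makes the third comparison, and in electronic energy in the gas phase, the change from B3LYP-D3(BJ)/def2-SVP to ωB97X-D/def2-SVP//B3LYP-D3(BJ)/def2-SVP raises the barrier, counted from the separated molecules, by 4.2 kcal/mol.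

Two solvents, each in two continuum models, are the last thing varied. First, at B3LYP-D3(BJ)/def2-SVP, in electronic energy, a conductor-like polarizable continuum model of acetonitrile in place of the gas phase moves the barrier, counted from the separated molecules, by 0.6 kcal/mol: the two values count as about the same. With the other model of that solvent, at B3LYP-D3(BJ)/def2-SVP, in electronic energy, the SMD (solvation model based on density) continuum model of acetonitrile in place of the gas phase moves the barrier, counted from the separated molecules, by 0.0 kcal/mol: the two values count as about the same. For the second solvent, at B3LYP-D3(BJ)/def2-SVP, in electronic energy, a conductor-like polarizable continuum model of toluene in place of the gas phase moves the barrier, counted from the separated molecules, by 0.3 kcal/mol: the two values count as about the same. With its other model, at B3LYP-D3(BJ)/def2-SVP, in electronic energy, the SMD (solvation model based on density) continuum model of toluene in place of the gas phase moves the barrier, counted from the separated molecules, by 0.0 kcal/mol: the two values count as about the same.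

The path ends at the ring product `CCOC(=O)C1=C[C@@H](OC)C=CC1`. The calculation finds a -64.2 kcal/mol reaction energy in electronic energy between the minima at the two ends of the path at ωB97M-V/def2-TZVP//B3LYP-D3(BJ)/def2-SVP in the gas phase. The path also has a -63.8 kcal/mol reaction energy in electronic energy between the minima at the two ends of the path at B3LYP-D3(BJ)/def2-SVP in the gas phase. The two sides show a -65.3 kcal/mol reaction energy in electronic energy between the separate, relaxed molecules of the two sides at ωB97M-V/def2-TZVP//B3LYP-D3(BJ)/def2-SVP in the gas phase. The blind forecast of -45.0 kcal/mol for the reaction energy in electronic energy between the separate, relaxed molecules of the two sides at ωB97M-V/def2-TZVP//B3LYP-D3(BJ)/def2-SVP in the gas phase lies 20.3 kcal/mol over the calculated value.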